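`CC[C@@:6]1(c2c(F)c(F)c(F)c(F)c2F)[CH2:5][C:3](=O)[O:7]1>>CC[C:6](c1c(F)c(F)c(F)c(F)c1F)=[O:7].O=[C:3]=[CH2:5]`

`CC[C@@:6]1(c2cc(F)cc(F)c2)[CH2:5][C:3](=O)[O:7]1>>CC[C:6](c1cc(F)cc(F)c1)=[O:7].O=[C:3]=[CH2:5]`

As drawn, from left to right, either reaction is a [2+2] cycloreversion of a beta-lactone to a ketene and a carbonyl compound.

The single change between the two structures is the aryl group on C6. The pentafluorophenyl member carries a benzene ring with fluorine at all five open ring positions; the 3,5-difluorophenyl member carries a benzene ring with fluorine at the two positions meta to the point of attachment and hydrogen at the other three. Each reactant is a four-membered ring of three carbons and one oxygen. Around this ring, C6 is bonded to C5, C5 to C3, C3 to O7, and O7 back to C6. C3 bears the exocyclic carbonyl oxygen, C5 is a methylene carbon, and C6 bears an ethyl group in addition to the aryl group. Two bonds break in both reactions, C5-C6 and O7-C3, and the drawing shows no new bond between atoms that were not already bonded. C6-O7 rises to a double bond, and C5-C3 rises to a double bond. The varied aryl group is attached directly to C6, an end of both the breaking C5-C6 bond and C6-O7; its fluorine atoms stand on ring carbons beyond the carbon attached to C6. The products of the pentafluorophenyl member are ethyl pentafluorophenyl ketone, in which C6 and O7 form the carbonyl group, and ketene, which holds C5 and C3 with the oxygen of C3. The 3,5-difluorophenyl member gives ethyl 3,5-difluorophenyl ketone and ketene.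

The zero of both barriers is the reactant at its lowest located minimum; both kinds of energy are computed on one set of geometries, optimised at B3LYP-D3(BJ)/def2-SVP, with the harmonic frequencies from there; at 1.0 kcal/mol or less a gap counts as too close to call; every barrier below is computed at B3LYP-D3(BJ)/def2-SVP in the gas phase; 298.15 K and 1 atm, ideal gas, are the conditions of the free energies. For the pentafluorophenyl member the barrier in electronic energy is 50.5 kcal/mol, for the 3,5-difluorophenyl member it is 49.1 kcal/mol: the two lie 1.4 kcal/mol apart, and the 3,5-difluorophenyl member has the lower barrier. The barriers in free energy are 46.8 kcal/mol for the pentafluorophenyl member and 46.0 kcal/mol for the 3,5-difluorophenyl member; at 0.8 kcal/mol apart the two are too close to call. With the change of the kind of energy the pentafluorophenyl member's barrier moves by -3.7 kcal/mol and the 3,5-difluorophenyl member's by -3.1 kcal/mol; with its sign, as the 3,5-difluorophenyl member's barrier less the pentafluorophenyl member's, the gap reads -1.4 kcal/mol and then -0.8 kcal/mol: a move of 0.6 kcal/mol. With 170 pairs of 138 reactions of this class counted, barriers move by 3.4 kcal/mol in the median, gaps by 0.5 kcal/mol, each taken without its sign; in eight of ten pairs the gap moves by 0.8 kcal/mol at most; the order that is called in electronic energy, in 129 pairs, stands in free energy in 115, is turned round in none and is too close to call in 14; this pair is among those counted. With a further pair of the class in view, carry the gap over from electronic energy to free energy unchanged and allow 0.8 kcal/mol, which covers eight cases of ten; the barriers themselves move at least twice as far: 3.4 kcal/mol in the median against 0.5 kcal/mol; the 0.8 kcal/mol comes from the spread of the gaps' moves and says nothing of the error of the harmonic treatment. With 0.6 kcal/mol, the move of this pair's gap lies within the allowance of 0.8 kcal/mol; the order of the two is called in electronic energy and too close to call in free energy.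

How often such an estimate holds was counted on some computed cases of the class; for further cases it may hold less often.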